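In `CC(C)(C)[N+:6](=[CH2:4])[O-:7].CS[C:8]#[CH:9]>>CS[C:8]1=[CH:9][CH2:4][N:6](C(C)(C)C)[O:7]1` the bonds to be made are C4-C9 and O7-C8; no bond breaks outright, while C4-N6 and C9-C8 each lose one drawn bond.

As drawn, from left to right, this step is a 1,3-dipolar cycloaddition of a nitrone to an alkyne.

The nitrone carries a tert-butyl group on N6, and N6 is double-bonded to the methylene carbon C4 and single-bonded to O7. As drawn, N6 bears a formal positive charge and O7 a formal negative charge, and the molecule is neutral overall, with C4, N6 and O7 forming a chain of three reacting atoms. The alkyne is terminal: C9 carries a hydrogen, and C8 carries a sulfur atom that in turn bears a methyl group. C4 bears two hydrogens. The new carbon-carbon bond, C4-C9, therefore joins the two carbons that carry hydrogen, while the new carbon-oxygen bond, O7-C8, goes to the carbon that carries sulfur. C4-N6 drops to a single bond, and C9-C8 goes from a triple to a double bond. The tert-butyl group and the methyl group on sulfur stand outside these changes. At the saddle point the reacting atoms C4, N6, O7, C8 and C9 form a ring of five atoms.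

The product holds a new ring of five atoms, closed by C4-C9 and O7-C8. In it C4 is a methylene group between N6 and C9, C9 bears its hydrogen, C8 bears sulfur and O7, and the two formal charges are gone.

Both barriers are electronic energies in the gas phase, counted from the separated molecules, on geometries from B3LYP-D3(BJ)/def2-SVP.

5.3 kcal/mol at B3LYP-D3(BJ)/def2-SVP, 11.4 kcal/mol at ωB97M-V/def2-TZVP: this step's barrier moves by +6.1 kcal/mol between the two.

That move has a median of +4.8 kcal/mol in its class (194 steps computed alike) and runs from +3.5 kcal/mol to +5.6 kcal/mol in eight of ten: this step lies over the upper end of that span.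

A next step of this class computed alike: its barrier at B3LYP-D3(BJ)/def2-SVP plus the class's median, give or take 1.3 kcal/mol, is what to expect at ωB97M-V/def2-TZVP: it held in eight of ten or more of these steps.

On this step itself 5.3 kcal/mol with the median added gives 10.1 kcal/mol, 1.3 kcal/mol from the 11.4 kcal/mol at ωB97M-V/def2-TZVP: within that allowance.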